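The forecaster had before it the drawn structures, the list of bonds that change, and the level and medium of the calculation. It had no geometry, no energy and no bond order. The reaction is `C[NH:6][C:5](C)(N)[NH:7][CH:1]=O>>[H]/[N:7]=[C:5](/C)N.C[NH:6][CH:1]=O`. In the reactant `C[NH:6][C:5](C)(N)[NH:7][CH:1]=O` the carbon C5 bears a methyl group, an amino group, the methylamino nitrogen N6 and the nitrogen N7, and N7 in turn carries the formyl carbon C1. In the products C1 is bonded to N6. Between the two drawings N6-C1 forms, N7-C1 breaks and C5-N6 breaks, and C5-N7 rises to a double bond. The four labelled atoms make up a ring of four at the transition state.

From these drawings the forecaster reasoned that the amino group and N7 would stabilise positive character on C5 as N6 departs. It reasoned that the formyl oxygen would take up negative charge as N6 adds to C1, and that C1 would become a tetrahedral-like centre. Against this the forecaster argued that a ring of four atoms would force bent angles at C1 and poor orbital overlap, and it expected the barrier to reflect that cost. The forecaster thought that the tetrahedral character at C1 would build up while the amide bond was still partly intact. On that ground it expected a central transition state, with C5-N6 expected to be clearly stretched and N7-C1 expected to be moderately elongated.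

The geometry of the saddle point comes next. The calculation gives 1.65 Å for N6-C1 and 1.60 Å for N7-C1 and 2.03 Å for C5-N6 at the transition state. Within the ring, N7-C1 at the transition state, 1.60 Å, is shorter than N6-C1, 1.65 Å, and C5-N6 at the transition state, 2.03 Å, is longer than N7-C1, 1.60 Å.

Lengths alone leave open how far each bond has changed, and for that a second kind of number is needed: the bond orders are of Wiberg's kind, in the IAO basis and the charges are IAO charges, at B3LYP-D3(BJ)/def2-SVP on the data set's geometries. The calculation gives a bond order of 0.71 for N6-C1 at the transition state, a bond order of 0.74 for N7-C1 and a bond order of 0.37 for C5-N6. For the fourth bond of the ring it gives a bond order of 1.20 for C5-N7. Expressed as shares of each bond's change, N6-C1 stands at 56% of its change in bond order, and N7-C1 stands at 40% of its change in bond order. For the third bond, C5-N6 stands at 62% of its change in bond order. Two comparisons can be stated: N6-C1 is further along than N7-C1 at the transition state, and at the transition state, C5-N6 is further along than N7-C1. As an overall figure, on average the three forming and breaking bonds stand at 53% of their change in bond order at the transition state, and the calculation gives a synchronicity of 0.88 at the transition state. The charges at the two carbons of the ring are C1 with a charge of 0.32 e at the transition state and C5 with a charge of 0.36 e.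

The height of the saddle point is the remaining question, and here a convention has to be fixed: energies are given in electronic energy at B3LYP-D3/TZVP in the gas phase, unless something else is named, and a barrier is counted from the reactant as the data set optimised it on its own. The energies are the RGD1 data set's own, at B3LYP-D3/TZVP; the set assigned the saddle point to this reaction with a trained classifier and reports no path followed from it at a DFT level; bond orders and charges are ours, at B3LYP-D3(BJ)/def2-SVP on the data set's geometries. What is shown, then, is a saddle point with the assignment just described. The calculation gives a barrier of 45.6 kcal/mol in electronic energy at B3LYP-D3/TZVP in the gas phase (above the reactant as the data set optimised it on its own). For the balance between the two sides it gives a reaction energy of 1.8 kcal/mol in electronic energy at B3LYP-D3/TZVP in the gas phase (between the molecules of the two sides, each as the data set optimised it on its own). The back reaction, from amidine and formamide, has a reverse barrier of 43.8 kcal/mol in electronic energy at B3LYP-D3/TZVP in the gas phase (above the separate products, each as the data set optimised it on its own).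

The verdicts can now be taken item by item. On the height: the blind forecast of 31.0 kcal/mol for the barrier in electronic energy at B3LYP-D3/TZVP in the gas phase (above the reactant as the data set optimised it on its own) came out 14.6 kcal/mol too low. On the character of the saddle point: the blind forecast that the transition state would be central holds: this is a central transition state. On the amide bond that breaks: the blind forecast of 1.75 Å for N7-C1 at the transition state came out 0.15 Å too long, which counts as a hit. On the bond from the orthoamide carbon to the methylamino nitrogen: the forecast of 1.95 Å for C5-N6 came out 0.08 Å too short, which counts as a hit.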